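Question: which bonds have to be made and which lost in `C[C:7]1=[CH:5]CC[CH:8]=[CH:2]1.N#C[C:4]#[C:3]C#N>>C[C:7]1=[CH:2][C@@H:8]2CC[C@H:5]1[C:4](C#N)=[C:3]2C#N`, and what does each molecule bring to them?

As drawn, from left to right, this step is a Diels-Alder reaction with an alkyne as the dienophile.

The bonds to be made are C5-C4 and C8-C3, two new carbon-carbon single bonds, and no pair of bonded atoms comes apart. The other changes lie in bonds between atoms that stay joined. C5-C7 drops to a single bond. C2-C8 drops to a single bond. C7-C2 rises to a double bond. C4-C3 drops to a double bond.

On the left stand two molecules. The diene `C[C:7]1=[CH:5]CC[CH:8]=[CH:2]1` is a ring of six carbons holding the double bonds C5-C7 and C2-C8, linked through the single bond C7-C2, and its two ends, C5 and C8, carry one hydrogen each. The alkyne `N#C[C:4]#[C:3]C#N` has the triple bond C4-C3 with one cyano group on each of its carbons, and its two ends are alike as drawn. The ends of the diene differ: a methyl group sits on C7, the carbon bonded to C5, whereas C2, the carbon bonded to C8, carries a hydrogen.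

On the right stands one molecule, the bicyclic `C[C:7]1=[CH:2][C@@H:8]2CC[C@H:5]1[C:4](C#N)=[C:3]2C#N`. Its bridgeheads are C5 and C8, each with four single bonds and each drawn as a stereocentre.

Everything here is at B3LYP-D3(BJ)/def2-SVP in the gas phase, the geometries and harmonic frequencies too; the class is one in which two molecules become one; each reaction energy is the difference between the separate, relaxed molecules of the two sides: what the product side has, less what the reactant side has; 298.15 K, every species an ideal gas at 1 atm.

This step's reaction energy: -57.7 kcal/mol in electronic energy, -41.2 kcal/mol in free energy; the correction is +16.5 kcal/mol.

The entropy term alone comes to +13.3 kcal/mol: the product is one molecule where two moved and turned freely, and that motion is now vibration; zero-point energy and thermal enthalpy make up the other +3.2 kcal/mol of the correction.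

Whatever the class, over 22,021 computed steps in which two molecules become one, the largest with 28 non-hydrogen atoms, the median of the corrections is +18.1 kcal/mol and four in five fall between +16.1 kcal/mol and +19.7 kcal/mol; where no class is known, add 18.1 kcal/mol to the electronic reaction energy and keep a margin of 2.0 kcal/mol. That count is mostly of cycloadditions, though, and a whole class of any kind can lie outside its margin, often at about 15 kcal/mol.

Within the class, over 121 counted steps, the correction has its median at +16.6 kcal/mol; +15.6 kcal/mol to +19.0 kcal/mol holds four of five; this step lies inside that range.

For a further step of the class: add 16.6 kcal/mol to its electronic reaction energy to obtain the one in free energy; margin 2.4 kcal/mol, as far as that range reaches from the median; such a margin covers the correction alone and says nothing of how accurate either reaction energy is.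

For this step the count of molecules alone leads to -39.6 kcal/mol, the calculation to -41.2 kcal/mol: a gap of 1.6 kcal/mol, inside the count's margin of 2.0 kcal/mol.

The class's rule yields -57.7 kcal/mol plus 16.6 kcal/mol, that is -41.1 kcal/mol, and leaves 0.1 kcal/mol to the computed -41.2 kcal/mol: inside the class's margin of 2.4 kcal/mol; here the class's rule comes nearer.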